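Start with the groups around the reacting atoms in `CC(C)[C:5]#[C:9][CH2:6][O:7][S:4]c1ccccc1>>CC(C)[C:5](=[C:9]=[CH2:6])[S@:4](c1ccccc1)=[O:7]`: an isopropyl group sits on C5 at one end of the alkyne, a methylene carbon, C6, sits on C9 at the other end, and a phenyl ring sits on the sulfur, S4. As drawn, from left to right, this step is a [2,3]-sigmatropic rearrangement of a propargylic sulfenate to an allenyl sulfoxide. The reactant is an open chain of five reacting atoms in the order C5, C9, C6, O7, S4, with a triple bond between C5 and C9 and single bonds along the rest of the chain. Its sulfur has two partners, O7 and the phenyl ring. Neither C5 nor C9 carries a hydrogen. The product is an allene: C5, C9 and C6 stand in a row, joined by two double bonds, and C6 is its methylene end. C5 carries the isopropyl group and the sulfur. S4 has three partners, namely C5, O7 and the phenyl ring, and the product is drawn with one defined configuration at sulfur. The new bond is C5-S4, which joins the two ends of the chain, and C6-O7 breaks. C5-C9 drops to a double bond, C9-C6 rises to a double bond, and O7-S4 rises to a double bond. Reaction energies are differences between the reactant and the product, each at its lowest located minimum; both levels are run on one set of geometries, from B3LYP-D3(BJ)/def2-SVP; all energies are electronic energies in the gas phase. This step's reaction energy reads 6.6 kcal/mol at B3LYP-D3(BJ)/def2-SVP and -1.4 kcal/mol at ωB97M-V/def2-TZVP, a shift of -8.0 kcal/mol; so the reaction energy changes sign with the level. Over 89 counted steps of this class, the median shift is -7.8 kcal/mol, with eight of ten between -9.2 kcal/mol and -6.7 kcal/mol; this step is among those counted and lies inside that span. Given a further step of the class, the class's rule gives its reaction energy at ωB97M-V/def2-TZVP as the one at B3LYP-D3(BJ)/def2-SVP less 7.8 kcal/mol, give or take 1.4 kcal/mol (how far the span above reaches from its median); what the margin covers is the shift's spread among the counted steps, not the error of either level. On this step: 6.6 kcal/mol less 7.8 kcal/mol gives -1.2 kcal/mol; the value computed at ωB97M-V/def2-TZVP is -1.4 kcal/mol, a gap of 0.2 kcal/mol, inside the margin.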